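What could the forecaster see? It saw the structures of this reaction, `C1CCC[N:8](C[C@H]2CC3C[C@@H]([C@@H](CC=3C2)O)O)C1.[CH3:6][Br:5]>>O[C@H]1[C@@H](O)CC2C[C@H](C[N+:8]3(CCCCC3)[CH3:6])CC=2C1.[Br-:5]`, and the bonds that change; it saw no number of the calculation.

The step is an SN2 attack on an alkyl halide by a tertiary amine.

The drawing fixes a few things. N8 is the piperidine nitrogen, joined through a methylene link to the bicyclic framework, and C6 is the carbon of the bromomethane. N8-C6 forms and C6-Br5 breaks. Two neutral molecules stand on the left, and a cation with a bromide anion stands on the right. The drawing leaves open how high the barrier is and how long the two bonds are at the saddle point.

Those were the questions for the forecaster. It reasoned that two neutral partners become an ion pair, and that only attraction within the pair would pay for the separated charges. The forecaster judged the trialkyl nitrogen a good nucleophile. It expected this to place the barrier clearly below that of the simplest amines. The forecaster thought the side chain and the flanking ring should cost only a small penalty at a methyl carbon. It assumed the diol would stay too remote to help the departing bromide. For the geometry, the forecaster pictured a late and ionic transition state. It expected a large extension of the carbon-bromine bond. It also expected the forming bond to remain clearly longer than its final length.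

What has to be known first is the height of the barrier, and for that the terms must be clear.

Both geometries and energies stem from a neural network potential, OrbMol v2. Gas-phase electronic energy is meant, counted from the two partners' complex, unless noted.

How high is it, then? The calculation shows a 28.3 kcal/mol barrier. The blind guess of 20.0 kcal/mol for the barrier lies 8.3 kcal/mol under the calculated value. The path was traced from one starting conformer.

A height alone says nothing about the geometry, so the next thing to ask about is the arrangement of the three reacting atoms. How are they lined up? The computed geometry shows an angle N8-C6-Br5 of 177° at the transition state.

How much bonding do the two partners share with C6 there? A measure has to be named before that can be answered: GFN2-xTB gave both the charges and the Wiberg bond orders. The computed values are N8-C6 with a bond order of 0.37 at the saddle point and C6-Br5 with a bond order of 0.57.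

Bond orders still need lengths beside them. For the forming bond, the two values to compare are N8-C6 at 1.50 Å at the product end and N8-C6 at 1.97 Å at the saddle point. The forecast of 2.05 Å for N8-C6 is 0.08 Å longer than the calculated value.

The breaking bond is the last item to check, and here the pair of values is C6-Br5 at 1.94 Å in the path's first minimum and C6-Br5 at 2.45 Å at the saddle. The forecast of 2.45 Å for C6-Br5 is exactly the calculated value. The potential was built to copy ωB97M-V in def2-TZVPD.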